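What does this step do to its atoms, and where does its barrier stand among the steps of its class? Read off the drawing of `[H]/N=[CH:5]/[C:4](O)=[CH:7]\N>>N=[C:5]=[C:4](O)[CH2:7]N`, an imine group sits on C5, a hydroxyl group on C4 and an amino group on C7. A carbon-hydrogen bond forms, a carbon-hydrogen bond breaks, a carbon-carbon single bond becomes a double bond and a carbon-carbon double bond becomes a single bond: this pattern the step shares with the other members of its class, steps that start from one molecule, all from a public data set, all recomputed alike. Membership goes by the changing bonds and by which of them share an atom, not by what else the molecule bears; the largest member has 8 non-hydrogen atoms. The reactant is a single open chain of three carbons. C5 holds the imine nitrogen by a double bond and bears H5 as its one hydrogen. C4, the middle carbon, is joined to C5 by a single bond and to C7 by a double bond. C7 carries one hydrogen besides its amino group. In the step, C5-H5 breaks and C7-H5 forms, which takes H5 from one end of the carbon chain to the other. C4-C5 rises to a double bond and C4-C7 drops to a single bond. At the saddle point the reacting atoms H5, C5, C4 and C7 form a ring of four atoms. The product is a ketenimine: C5 now bears no hydrogen and stands between two double bonds, one to the imine nitrogen and one to C4, and C7 is a methylene carbon. Counted from the minimum at the reactant end of the path: electronic energies, gas phase, geometries from B3LYP-D3(BJ)/def2-SVP throughout. -0.8 kcal/mol: by so much this step's barrier moves from M06-2X/def2-TZVP, 81.0 kcal/mol, to ωB97M-V/def2-TZVP, 80.2 kcal/mol. Of its class 194 steps are computed alike: for them that move has a median of -1.3 kcal/mol, and eight of ten lie between -1.9 kcal/mol and -0.7 kcal/mol: this step lies inside that span. For a next step computed alike expect the barrier at ωB97M-V/def2-TZVP within 0.6 kcal/mol of its barrier at M06-2X/def2-TZVP plus the class's median: eight of ten or more of the counted steps lay inside. Left as it stands, this step's 81.0 kcal/mol at M06-2X/def2-TZVP lies 0.8 kcal/mol from its barrier at ωB97M-V/def2-TZVP; once the median is added the distance is 0.5 kcal/mol (the sum: 79.7 kcal/mol): within the allowance. This step belongs to the 194 steps counted.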